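Let us start with the bonds. In `C/[CH:9]=[CH:3]/[CH:1]=[CH:7]/Cl.COC(=O)[CH:4]=[CH2:6]>>COC(=O)[C@@H:4]1[C@@H:9](C)[CH:3]=[CH:1][C@@H:7](Cl)[CH2:6]1` you see C9-C4 as a new bond and C7-C6 as a new bond. Inside the diene `C/[CH:9]=[CH:3]/[CH:1]=[CH:7]/Cl`, C9-C3 drops to a single bond and C1-C7 drops to a single bond, while C3-C1 rises to a double bond. In the acrylate `[CH2:6]=[CH:4]C(=O)OC`, C4-C6 drops to a single bond. At the saddle point the reacting atoms form a ring of six atoms, with the diene s-cis and the approach exo.

Now, what is the barrier of this step? Is it a single number, or does the answer depend on how you ask? You need a convention to begin with: what follows is electronic energy at ωB97M-V/def2-TZVP on geometries from B3LYP-D3(BJ)/def2-SVP in the gas phase wherever nothing else is named, with each barrier counted from the separated molecules. With that fixed, the calculation finds a barrier of 16.5 kcal/mol in electronic energy above the separated molecules at ωB97M-V/def2-TZVP//B3LYP-D3(BJ)/def2-SVP in the gas phase.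

What happens when you change the kind of energy? Take the vibrations in at their ground level, and you have a barrier of 18.5 kcal/mol in electronic energy with zero-point energy above the separated molecules at ωB97M-V/def2-TZVP//B3LYP-D3(BJ)/def2-SVP in the gas phase. Next in line stands a barrier of 17.6 kcal/mol in enthalpy above the separated molecules at ωB97M-V/def2-TZVP//B3LYP-D3(BJ)/def2-SVP in the gas phase. Then comes the step to free energy, where the computed value is a barrier of 32.1 kcal/mol in free energy (harmonic, 1 atm) above the separated molecules at ωB97M-V/def2-TZVP//B3LYP-D3(BJ)/def2-SVP in the gas phase.

What about the soft vibrations? In the treatment after Grimme, the entropy of each vibration is placed between that of a harmonic oscillator and that of a free rotor, closer to the rotor the softer the vibration is, while zero-point energy and enthalpy stay harmonic. Treated this way, the same saddle point carries a barrier of 32.6 kcal/mol in free energy (low modes after Grimme, 1 atm) above the separated molecules at ωB97M-V/def2-TZVP//B3LYP-D3(BJ)/def2-SVP in the gas phase. And the standard state? Change it, and you read a barrier of 30.2 kcal/mol in free energy (harmonic, 1 M) above the separated molecules at ωB97M-V/def2-TZVP//B3LYP-D3(BJ)/def2-SVP in the gas phase, or with both changes a barrier of 30.7 kcal/mol in free energy (low modes after Grimme, 1 M) above the separated molecules at ωB97M-V/def2-TZVP//B3LYP-D3(BJ)/def2-SVP in the gas phase.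

Now keep the geometries and change the level of theory. Side by side, on the geometries optimised at B3LYP-D3(BJ)/def2-SVP, the saddle point's and those of the minima on both sides, the barrier in electronic energy above the separated molecules in the gas phase comes to 9.3 kcal/mol at B3LYP-D3(BJ)/def2-SVP, 20.2 kcal/mol at B3LYP/6-31G(d), 13.6 kcal/mol at M06-2X/6-311+G(d,p), 12.2 kcal/mol at M06-2X/6-31G(d) and 16.5 kcal/mol at ωB97M-V/def2-TZVP. As shifts: set against B3LYP-D3(BJ)/def2-SVP, B3LYP/6-31G(d)//B3LYP-D3(BJ)/def2-SVP raises the barrier, counted from the separated molecules, by 10.9 kcal/mol, both in electronic energy in the gas phase. Likewise, set against B3LYP-D3(BJ)/def2-SVP, M06-2X/6-311+G(d,p)//B3LYP-D3(BJ)/def2-SVP raises the barrier, counted from the separated molecules, by 4.3 kcal/mol, both in electronic energy in the gas phase. And set against B3LYP-D3(BJ)/def2-SVP, M06-2X/6-31G(d)//B3LYP-D3(BJ)/def2-SVP raises the barrier, counted from the separated molecules, by 2.9 kcal/mol, both in electronic energy in the gas phase.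

What does a surrounding medium do? For acetonitrile, going from the gas phase to a conductor-like polarizable continuum model of acetonitrile at B3LYP-D3(BJ)/def2-SVP, in electronic energy, raises the barrier, counted from the separated molecules, by 1.2 kcal/mol. In the other model of that solvent, going from the gas phase to the SMD (solvation model based on density) continuum model of acetonitrile at B3LYP-D3(BJ)/def2-SVP, in electronic energy, moves the barrier, counted from the separated molecules, by 0.9 kcal/mol, which counts as about the same. For toluene, going from the gas phase to a conductor-like polarizable continuum model of toluene at B3LYP-D3(BJ)/def2-SVP, in electronic energy, moves the barrier, counted from the separated molecules, by 0.7 kcal/mol, which counts as about the same. Finally, going from the gas phase to the SMD (solvation model based on density) continuum model of toluene at B3LYP-D3(BJ)/def2-SVP, in electronic energy, moves the barrier, counted from the separated molecules, by 0.9 kcal/mol, which counts as about the same.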